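Student: If a paper quotes a barrier for this methyl shift, how far does the number depend on the level it was taken at?

Tutor: Let us start from the structures. The reactant `C#C[N+:2](C)([O-:1])[CH3:5]` has a nitrogen, N2, that carries four groups: an ethynyl group, two methyl groups and the oxygen O1. N2 bears the formal positive charge and O1 the formal negative one. One of the methyl carbons is C5, bonded to N2 and so one atom away from O1. In the product `C#C[N:2](C)[O:1][CH3:5]` that methyl group sits on oxygen, and both formal charges are gone. Reading the two drawings side by side, C5-N2 breaks and C5-O1 forms, all in the same step, while the ethynyl group and the other methyl group stay on N2.

To put an energy on this we need a convention: barriers are counted from the minimum at the reactant end of the path; unless something else is named they are given in electronic energy, in the gas phase, at B3LYP-D3(BJ)/def2-SVP. The saddle point and the minima on both sides of it were optimised at that level, and every other level named below is a single point on those structures.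

What does each of the other levels do to the barrier? Which way does each shift go, and by how much?

Take first the level with the same basis set: set against B3LYP-D3(BJ)/def2-SVP, B3LYP/def2-SVP//B3LYP-D3(BJ)/def2-SVP moves the barrier, counted from the minimum at the reactant end of the path, by 0.6 kcal/mol, which counts as about the same, both in electronic energy in the gas phase. Next come the two levels with the other basis set. For the one, set against B3LYP-D3(BJ)/def2-SVP, M06-2X/def2-TZVP//B3LYP-D3(BJ)/def2-SVP raises the barrier, counted from the minimum at the reactant end of the path, by 6.1 kcal/mol, both in electronic energy in the gas phase. For the other, set against B3LYP-D3(BJ)/def2-SVP, ωB97M-V/def2-TZVP//B3LYP-D3(BJ)/def2-SVP raises the barrier, counted from the minimum at the reactant end of the path, by 3.8 kcal/mol, both in electronic energy in the gas phase.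

Now the barriers themselves, in that order of levels: keeping the structures of the saddle point and of the minima on both sides as B3LYP-D3(BJ)/def2-SVP gave them, the barrier in electronic energy above the minimum at the reactant end of the path in the gas phase is 48.7 kcal/mol at B3LYP-D3(BJ)/def2-SVP, 48.1 kcal/mol at B3LYP/def2-SVP, 54.8 kcal/mol at M06-2X/def2-TZVP and 52.5 kcal/mol at ωB97M-V/def2-TZVP.

You may also ask what the step releases. At the geometry's own level the calculation finds a reaction energy in electronic energy between the minima at the two ends of the path at B3LYP-D3(BJ)/def2-SVP in the gas phase that comes to -29.5 kcal/mol. The single point with the same basis set yields a reaction energy in electronic energy between the minima at the two ends of the path at B3LYP/def2-SVP//B3LYP-D3(BJ)/def2-SVP in the gas phase that comes to -31.1 kcal/mol. Then comes a reaction energy in electronic energy between the minima at the two ends of the path at M06-2X/def2-TZVP//B3LYP-D3(BJ)/def2-SVP in the gas phase that comes to -23.0 kcal/mol. The remaining level has a reaction energy in electronic energy between the minima at the two ends of the path at ωB97M-V/def2-TZVP//B3LYP-D3(BJ)/def2-SVP in the gas phase that comes to -23.2 kcal/mol.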